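Bonds to make and break in `C[C:1]#[N+:2][CH-:6]/[C:7](C)=[N:4]/c1ccc(C(F)(F)F)cc1>>C[c:1]1[n:2][cH:6][c:7](C)[n:4]1-c1ccc(C(F)(F)F)cc1`: C1-N4 is the one to make, and no bond breaks. The step drawn here, read from left to right, is a ring closure of a C-imidoyl nitrile ylide to an imidazole.

Reactant side, atom by atom. The molecule is an open chain, and its one ring is the aryl group on the nitrogen end. C1 carries a methyl group and has a triple bond to N2, and N2 bears the formal positive charge. N2 is also singly bonded to C6, a CH carbon with the formal negative charge. C6 is singly bonded to C7, which carries a second methyl group and has a double bond to N4. N4 carries the aryl group, a phenyl ring with a trifluoromethyl group para to N4, and on this side N4 has no bond to C1.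

Product side. The product is a neutral molecule built on a five-membered ring of three carbons and two nitrogens. Closing C1-N4 gives the ring sequence C1, N2, C6, C7, N4. In the Kekulé form of the product, C1-N2 is a double bond, where the reactant has a triple one. C6-C7 rises to a double bond. C7-N4 drops to a single bond. C1 now stands between the two ring nitrogens with its methyl group on it. N4 is bonded to three carbons: C1, C7 and the aryl carbon. N2 has its two ring neighbours and nothing else. The two formal charges of the reactant are gone from the drawing.

The energies are electronic, in the gas phase; the geometries come from B3LYP-D3(BJ)/def2-SVP and stay the same at both levels; by reaction energy is meant the difference between the reactant and the product, each at its lowest located minimum. The reaction energy of this step is -52.1 kcal/mol at B3LYP/def2-SVP, -54.8 kcal/mol at B3LYP-D3(BJ)/def2-SVP, a shift of -2.7 kcal/mol. Over 43 counted steps of this class, the same change of level shifts the reaction energy by -2.1 kcal/mol in the median, by -2.8 kcal/mol to -0.8 kcal/mol in eight of ten; this step is among those counted and lies inside that span. For a further step of this class, take 2.1 kcal/mol off the value at B3LYP/def2-SVP, and the result estimates that step's reaction energy at B3LYP-D3(BJ)/def2-SVP, give or take 1.3 kcal/mol, that span's farthest reach from its median; that margin is on the change of level alone. This step by the rule: -52.1 kcal/mol less 2.1 kcal/mol comes to -54.2 kcal/mol; at B3LYP-D3(BJ)/def2-SVP the calculation gives -54.8 kcal/mol, 0.6 kcal/mol away, inside the margin. With the geometries unchanged, a better level, ωB97M-V/def2-TZVP, gives this step a reaction energy of -62.2 kcal/mol.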